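The bonds at stake in `c1ccc(C[C@@H:6]2[CH:9]=[CH:7][O:5]2)cc1>>c1ccc(C/[CH:6]=[CH:9]/[CH:7]=[O:5])cc1` are O5-C6, O5-C7, C9-C6 and C7-C9. O5-C6 breaks. O5-C7 rises to a double bond, C9-C6 rises to a double bond, and C7-C9 drops to a single bond. No bond forms between atoms that were apart: the four-membered ring of the reactant, made of O5, C6, C9 and C7, opens into a chain, and the benzyl group stays on C6.

As drawn, from left to right, this step is a four-electron ring opening of a 2H-oxete.

The saddle point of this step and the minima on both sides were optimised at B3LYP-D3(BJ)/def2-SVP in gas phase, and every other level named below is a single point on those geometries. How high is the barrier at the geometry's own level? What do the other levels give for this one saddle point, and how far does each stand from the first number? What reaction energy belongs to each level?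

Barriers are counted from the reactant at its lowest located minimum; unless something else is named they are given in electronic energy, in the gas phase, at B3LYP-D3(BJ)/def2-SVP. This step has a barrier of 22.8 kcal/mol in electronic energy above the reactant at its lowest located minimum at B3LYP-D3(BJ)/def2-SVP in the gas phase. Next in the series comes a barrier of 22.9 kcal/mol in electronic energy above the reactant at its lowest located minimum at B3LYP/def2-SVP//B3LYP-D3(BJ)/def2-SVP in the gas phase. Two single points on a second basis set are then to be read, and the first of them yields a barrier of 22.2 kcal/mol in electronic energy above the reactant at its lowest located minimum at B3LYP/6-31G(d)//B3LYP-D3(BJ)/def2-SVP in the gas phase. Its partner yields a barrier of 22.1 kcal/mol in electronic energy above the reactant at its lowest located minimum at B3LYP-D3(BJ)/6-31G(d)//B3LYP-D3(BJ)/def2-SVP in the gas phase. Two single points remain to complete the series. One of them gives a barrier of 29.7 kcal/mol in electronic energy above the reactant at its lowest located minimum at M06-2X/6-31G(d)//B3LYP-D3(BJ)/def2-SVP in the gas phase. The other gives a barrier of 28.5 kcal/mol in electronic energy above the reactant at its lowest located minimum at M06-2X/6-311+G(d,p)//B3LYP-D3(BJ)/def2-SVP in the gas phase.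

Now the two ends of the step, the open chain set against the ring. The calculation assigns a -28.5 kcal/mol reaction energy in electronic energy between the separate, relaxed molecules of the two sides at B3LYP-D3(BJ)/def2-SVP in the gas phase. The series continues with a -29.0 kcal/mol reaction energy in electronic energy between the separate, relaxed molecules of the two sides at B3LYP/def2-SVP//B3LYP-D3(BJ)/def2-SVP in the gas phase. Then stands a -29.5 kcal/mol reaction energy in electronic energy between the separate, relaxed molecules of the two sides at B3LYP/6-31G(d)//B3LYP-D3(BJ)/def2-SVP in the gas phase. Next comes a -29.0 kcal/mol reaction energy in electronic energy between the separate, relaxed molecules of the two sides at B3LYP-D3(BJ)/6-31G(d)//B3LYP-D3(BJ)/def2-SVP in the gas phase. The two remaining single points give a -23.9 kcal/mol reaction energy in electronic energy between the separate, relaxed molecules of the two sides at M06-2X/6-31G(d)//B3LYP-D3(BJ)/def2-SVP in the gas phase and a -25.6 kcal/mol reaction energy in electronic energy between the separate, relaxed molecules of the two sides at M06-2X/6-311+G(d,p)//B3LYP-D3(BJ)/def2-SVP in the gas phase.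

How far, then, does each barrier stand from the one at the geometry's own level? The dispersion term comes up for inspection here. At B3LYP-D3(BJ)/def2-SVP, in electronic energy, the D3(BJ) dispersion term moves the barrier, counted from the reactant at its lowest located minimum, by 0.1 kcal/mol, which counts as about the same. For the single point on the second basis set, in electronic energy in the gas phase, the change from B3LYP-D3(BJ)/def2-SVP to B3LYP/6-31G(d)//B3LYP-D3(BJ)/def2-SVP moves the barrier, counted from the reactant at its lowest located minimum, by 0.7 kcal/mol, which counts as about the same (this shift includes the effect of dropping the dispersion correction). Turning to its partner that keeps the dispersion term, in electronic energy in the gas phase, the change from B3LYP-D3(BJ)/def2-SVP to B3LYP-D3(BJ)/6-31G(d)//B3LYP-D3(BJ)/def2-SVP moves the barrier, counted from the reactant at its lowest located minimum, by 0.7 kcal/mol, which counts as about the same. For the next level in the series, in electronic energy in the gas phase, the change from B3LYP-D3(BJ)/def2-SVP to M06-2X/6-31G(d)//B3LYP-D3(BJ)/def2-SVP raises the barrier, counted from the reactant at its lowest located minimum, by 6.9 kcal/mol. For the last one, in electronic energy in the gas phase, the change from B3LYP-D3(BJ)/def2-SVP to M06-2X/6-311+G(d,p)//B3LYP-D3(BJ)/def2-SVP raises the barrier, counted from the reactant at its lowest located minimum, by 5.7 kcal/mol.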